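The question is which bonds are made and broken in the step `FC(F)(F)c1ccc(-c2cc[c:6]([N+:8]#[C-:2])cc2)cc1>>FC(F)(F)c1ccc(-c2cc[c:6]([C:2]#[N:8])cc2)cc1`, what sits at the reacting atoms, and what barrier the step has.

C6-C2 has to be made and C6-N8 has to be broken. The step drawn here, read from left to right, is a rearrangement of an isocyanide to a nitrile.

The reactant has two benzene rings joined by one carbon-carbon single bond. Each ring is six-membered and carries its substituent para to that link. On one ring the substituent is the trifluoromethyl group, with three fluorine atoms on a single carbon. On the other ring the substituent is the isocyano group, and the ring carbon that bears it is C6. C6 is bonded to two ring carbons and to N8. N8 is bonded to C6 and, by a triple bond, to C2. As drawn, N8 carries a formal positive charge and C2 a formal negative charge. C2 is the terminal atom of the group and has no other neighbour. The reacting atoms are these three: C6, N8 and C2. No hydrogen atom sits on any of them. The trifluoromethyl group and the ring that carries it take no part in the change of bonds, and the link between the two rings stands unchanged on both sides of the arrow. The step has one molecule on each side. In the product the new bond C6-C2 ties the ring to carbon: C2 now bears C6 and the triple bond to N8, N8 is the terminal atom, and neither atom carries a formal charge, which makes the group on C6 a cyano group.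

Geometries from B3LYP-D3(BJ)/def2-SVP; on them electronic energies in the gas phase, barriers from the reactant at its lowest located minimum. This step's barrier reads 42.0 kcal/mol at B3LYP-D3(BJ)/def2-SVP and 39.3 kcal/mol at B3LYP-D3(BJ)/def2-TZVP, a move by -2.7 kcal/mol. Over 192 steps of the class, computed alike, that change has a median of -2.8 kcal/mol; its middle eight tenths run from -3.4 kcal/mol to -2.5 kcal/mol: this step lies inside that span. In eight of ten or more of these steps the class's median, added to the barrier at B3LYP-D3(BJ)/def2-SVP, gave the barrier at B3LYP-D3(BJ)/def2-TZVP to within 0.6 kcal/mol: on a next step of the class computed alike allow for that much. On this step itself 42.0 kcal/mol with the median added gives 39.2 kcal/mol, 0.1 kcal/mol from the 39.3 kcal/mol at B3LYP-D3(BJ)/def2-TZVP: within that allowance.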